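On the left of `O=[N+]([O-])/[CH:8]=[CH:1]/[CH:5]=[CH2:6].Fc1c(F)c(F)c(C[CH:3]=[O:2])c(F)c1F>>O=[N+]([O-])[C@@H:8]1[CH:1]=[CH:5][CH2:6][C@@H:3](Cc2c(F)c(F)c(F)c(F)c2F)[O:2]1`, a nitro group sits on C8, at one end of a chain of four carbons. C1 and C5 carry only hydrogen, and C6, at the other end, is a plain methylene end. In the second molecule, C3 is the aldehyde carbon, double-bonded to O2, and it carries a methylene group that links it to a pentafluorophenyl ring.

Which bonds change? The drawing answers this by itself. C6-C3 forms, and C8-O2 forms. C3-O2 drops to a single bond, C1-C8 drops to a single bond, and C6-C5 drops to a single bond. C5-C1 rises to a double bond. The nitro group stays on C8, and the pentafluorophenyl ring stays tied to C3 through its methylene group.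

The step drawn here, read from left to right, is a hetero-Diels-Alder reaction of a diene with a heterodienophile.

What kind of saddle point connects the two sides? The saddle point and the minima on both sides were optimised at B3LYP-D3(BJ)/def2-SVP. In the optimised saddle point, the reacting atoms form a ring of six atoms, and its shape is exo. Every other level here is a single point on those structures.

How high is this saddle point at the level of its own geometry? The level is B3LYP-D3(BJ)/def2-SVP in the gas phase, the energies are given in electronic energy and a barrier is counted from the separated molecules, unless something else is named. For this step, the calculation arrives at a barrier of 20.9 kcal/mol in electronic energy above the separated molecules at B3LYP-D3(BJ)/def2-SVP in the gas phase.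

What do the single points give for the same step? One of them yields a barrier of 32.4 kcal/mol in electronic energy above the separated molecules at B3LYP/def2-SVP//B3LYP-D3(BJ)/def2-SVP in the gas phase. The other yields a barrier of 23.8 kcal/mol in electronic energy above the separated molecules at PBE0-D3(BJ)/def2-TZVP//B3LYP-D3(BJ)/def2-SVP in the gas phase.

What separates the two sides of the reaction once the new ring is closed? The geometry's own level yields a reaction energy of -32.2 kcal/mol in electronic energy between the separate, relaxed molecules of the two sides at B3LYP-D3(BJ)/def2-SVP in the gas phase. The first single point comes to a reaction energy of -24.0 kcal/mol in electronic energy between the separate, relaxed molecules of the two sides at B3LYP/def2-SVP//B3LYP-D3(BJ)/def2-SVP in the gas phase. The second comes to a reaction energy of -34.1 kcal/mol in electronic energy between the separate, relaxed molecules of the two sides at PBE0-D3(BJ)/def2-TZVP//B3LYP-D3(BJ)/def2-SVP in the gas phase.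

How far does each single-point barrier stand from the barrier of the geometry's own level? Taking the levels in the same order, with B3LYP-D3(BJ)/def2-SVP as the reference, B3LYP/def2-SVP//B3LYP-D3(BJ)/def2-SVP gives a barrier, counted from the separated molecules, that is 11.5 kcal/mol higher, in electronic energy in the gas phase. For the remaining level, with B3LYP-D3(BJ)/def2-SVP as the reference, PBE0-D3(BJ)/def2-TZVP//B3LYP-D3(BJ)/def2-SVP gives a barrier, counted from the separated molecules, that is 2.9 kcal/mol higher, in electronic energy in the gas phase.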